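In `O=[CH:9][CH2:4][OH:7].[H]/[N:2]=[CH:3]\C=C>>[O:7]=[CH2:4].C=C[CH:3]([NH2:2])[CH:9]=O`, an aldehyde group and a hydroxyl group sit on neighbouring carbons of one reactant, and a vinyl group sits on the imine carbon of the other. Its class: steps of two public data sets, computed anew, in which bonds between the same elements form, break and change their order in the same pattern. One reactant, `O=[CH:9][CH2:4][OH:7]`, is glycolaldehyde: C4 is a methylene carbon that bears the hydroxyl oxygen O7, with H7 on that oxygen, and C4 is joined to C9, the carbon of the aldehyde group. C9 carries one hydrogen and a doubly bonded oxygen. The other reactant, `[H]/[N:2]=[CH:3]\C=C`, is the imine of acrolein: N2 bears one hydrogen and is doubly bonded to C3, and C3 bears one hydrogen and the vinyl group. No molecule on either side is drawn with a ring. Two bonds form, C9-C3 and H7-N2, and two bonds break, C4-C9 and O7-H7. The aldehyde group passes from C4 to C3, and H7 passes from O7 to N2. C4-O7 rises to a double bond, and C3-N2 drops to a single bond. The vinyl group and the aldehyde oxygen stand outside the bonds that change. At the saddle point, the reacting atoms C3, N2, H7, O7, C4 and C9 form a ring of six atoms. The products are formaldehyde, `[CH2:4]=[O:7]`, in which C4 keeps its two hydrogens and carries O7 as the carbonyl oxygen, and the amino aldehyde `C=C[CH:3]([NH2:2])[CH:9]=O`, in which C3 now bears an amino group containing N2 and H7, the aldehyde group through C9, the vinyl group and one hydrogen. On geometries from B3LYP-D3(BJ)/def2-SVP throughout: electronic energies in the gas phase, with barriers from the separated molecules. Between M06-2X/def2-TZVP and ωB97M-V/def2-TZVP this step's barrier moves by +0.5 kcal/mol: from 48.9 kcal/mol to 49.4 kcal/mol. The class's own record, 130 steps computed alike: a median move of +0.6 kcal/mol, eight of ten from -0.6 kcal/mol to +1.4 kcal/mol: this step lies inside that span. What to allow for on a next step of this class computed alike: 1.2 kcal/mol around the barrier at M06-2X/def2-TZVP with the class's median added, as in eight of ten or more of these steps. On this step itself 48.9 kcal/mol with the median added gives 49.5 kcal/mol, 0.1 kcal/mol from the 49.4 kcal/mol at ωB97M-V/def2-TZVP: within that allowance; without the median added the miss is 0.5 kcal/mol; this step is itself among the 130 steps counted.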